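Student: When this nitrone meets this imine, which bonds change, where on the way does the transition state lie, and how high is it?

Tutor: Let us take it slowly and begin at the reactant end, with nothing but the two molecules as they are drawn: `C/[CH:3]=[N+:1](/C)[O-:9].N#CC[N:6]=[CH2:8]>>C[C@H:3]1[N:1](C)[O:9][CH2:8][N:6]1CC#N`.

The step drawn here, read from left to right, is a 1,3-dipolar cycloaddition of a nitrone to an imine.

Read the left partner atom by atom. C3 carries a methyl group and one hydrogen, and it is double-bonded to N1. N1 bears a methyl group and the formal positive charge, and it is singly bonded to O9, which bears the formal negative charge. Now the right partner. N6 carries the cyanomethyl group and is double-bonded to C8, a methylene end.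

Next, the other side of the drawing. C3-N6 forms and O9-C8 forms, so two new bonds join the partners. C3-N1 drops to a single bond, and N6-C8 drops to a single bond. The drawn product holds a five-membered ring of C3, N1, O9, C8 and N6, and both formal charges are gone. The cyanomethyl group stays on N6, and the methyl group stays on N1. The transition state on this path is the exo one, with the cyanomethyl group as the reference group. The path runs in one stage.

With the structures in hand, two conventions come in. What follows is electronic energy at B3LYP-D3(BJ)/def2-SVP in the gas phase wherever nothing else is named, with each barrier counted from the complex of the two partners. Bond orders are Wiberg bond orders in the IAO basis and charges are IAO charges.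

Put your eye on C3 and N6, and on O9 and C8, the two pairs of atoms that the new bonds join: at 1% of the stretch of the path in which the bonds change the electronic energy at B3LYP-D3(BJ)/def2-SVP in the gas phase is 5.6 kcal/mol above the complex of the two partners, with C3-N6 at 2.82 Å (bond order 0.04), O9-C8 at 2.42 Å (0.10).

Where does the transition state lie? The transition state lies at 57% of the stretch of the path in which the bonds change. How far have the bond changes come there? Judged by how far the bond changes have come at the transition state, 45% on average (under 40% early, over 60% late), the transition state is central; the per cent of the stretch says where it lies on the way, which is another measure. How high is that transition state? The calculation gives a 20.6 kcal/mol barrier in electronic energy above the complex of the two partners at B3LYP-D3(BJ)/def2-SVP in the gas phase. Beside it stands a 21.7 kcal/mol barrier in electronic energy above the complex of the two partners at ωB97M-V/def2-TZVP//B3LYP-D3(BJ)/def2-SVP in the gas phase.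

Turn once more to C3-N6 and O9-C8: at 100% of the stretch of the path in which the bonds change the electronic energy at B3LYP-D3(BJ)/def2-SVP in the gas phase is 6.2 kcal/mol below the complex of the two partners, with C3-N6 at 1.61 Å (bond order 0.88), O9-C8 at 1.45 Å (0.94). At 100% of that stretch the path is not yet at its end: the energy there lies 5.0 kcal/mol above the minimum at the product end of the path. The calculation gives a -11.2 kcal/mol reaction energy in electronic energy between the minima at the two ends of the path at B3LYP-D3(BJ)/def2-SVP in the gas phase.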